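`COc1cccc(/[CH:2]=[CH:7]\[CH2:1][O:6][CH:3]=[CH2:9])c1`

Look at what sits on the reacting atoms. C2 carries a benzene ring with a methoxy group, and a cis double bond joins it to C7. C7 is bonded to C1, a methylene group on the ether oxygen O6. On the far side of O6 stands C3, double-bonded to the terminal methylene carbon C9. Here is the step as drawn: `COc1cccc(/[CH:2]=[CH:7]\[CH2:1][O:6][CH:3]=[CH2:9])c1>>COc1cccc([C@H:2]([CH2:9][CH:3]=[O:6])[CH:7]=[CH2:1])c1`.

The step drawn here, read from left to right, is a Claisen-type [3,3]-sigmatropic rearrangement of an allyl vinyl or allyl aryl ether, sulfide or amine.

Which bonds change? C9-C2 forms and O6-C1 breaks. C3-O6 rises to a double bond, and so does C1-C7. C9-C3 and C7-C2 each drop to a single bond. In the calculation, the reacting atoms at the saddle point form a ring of six atoms, in a chair.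

What would you expect from these structures? The forecaster reasoned that the new carbonyl group and the new carbon-carbon single bond would outweigh the bonds given up. It reasoned that the aryl ring's lost conjugation with the alkene would make the step somewhat less exothermic than for a simple allyl vinyl ether. For the barrier, the forecaster started from the parent allyl vinyl ether. It thought the aryl group on the cis alkene would be forced pseudoaxial and raise the barrier a little. It also thought the methoxy-bearing ring would stabilize partial radical or cationic character at C2. The forecaster concluded that these effects would roughly cancel and leave the barrier slightly below the parent value.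

How high is the climb? Here the level is ωB97M-V/def2-TZVP//B3LYP-D3(BJ)/def2-SVP in the gas phase, energies are told in electronic energy and a barrier is measured from the reactant at its lowest located minimum, save where something else is named. The calculation gives a barrier of 37.2 kcal/mol at ωB97M-V/def2-TZVP//B3LYP-D3(BJ)/def2-SVP in the gas phase, in electronic energy, above the reactant at its lowest located minimum. The blind forecast of 29.0 kcal/mol for the barrier in electronic energy above the reactant at its lowest located minimum at ωB97M-V/def2-TZVP//B3LYP-D3(BJ)/def2-SVP in the gas phase proved 8.2 kcal/mol too low.

Now change the kind of energy. What does the zero-point term do? Next comes a barrier of 35.1 kcal/mol at ωB97M-V/def2-TZVP//B3LYP-D3(BJ)/def2-SVP in the gas phase, in electronic energy with zero-point energy, above the reactant at its lowest located minimum. And enthalpy? You get a barrier of 34.9 kcal/mol at ωB97M-V/def2-TZVP//B3LYP-D3(BJ)/def2-SVP in the gas phase, in enthalpy, above the reactant at its lowest located minimum. Free energy brings you to a barrier of 35.5 kcal/mol at ωB97M-V/def2-TZVP//B3LYP-D3(BJ)/def2-SVP in the gas phase, in free energy (harmonic, 1 atm), above the reactant at its lowest located minimum.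

What about the soft vibrations? The treatment of low modes after Grimme gives each vibration an entropy between that of a harmonic oscillator and that of a free rotor, closer to the rotor the softer the vibration, while zero-point energy and enthalpy stay harmonic. That treatment yields a barrier of 35.5 kcal/mol at ωB97M-V/def2-TZVP//B3LYP-D3(BJ)/def2-SVP in the gas phase, in free energy (low modes after Grimme, 1 atm), above the reactant at its lowest located minimum. Switch the standard state and you read a barrier of 35.5 kcal/mol at ωB97M-V/def2-TZVP//B3LYP-D3(BJ)/def2-SVP in the gas phase, in free energy (harmonic, 1 M), above the reactant at its lowest located minimum. The low-mode treatment there gives a barrier of 35.5 kcal/mol at ωB97M-V/def2-TZVP//B3LYP-D3(BJ)/def2-SVP in the gas phase, in free energy (low modes after Grimme, 1 M), above the reactant at its lowest located minimum.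

Where does the step lead? The path ends with a -16.1 kcal/mol reaction energy at ωB97M-V/def2-TZVP//B3LYP-D3(BJ)/def2-SVP in the gas phase, in electronic energy, between the minima at the two ends of the path. The geometry method gives a -14.6 kcal/mol reaction energy at B3LYP-D3(BJ)/def2-SVP in the gas phase, in electronic energy, between the minima at the two ends of the path. You also find a -13.9 kcal/mol reaction energy at ωB97M-V/def2-TZVP//B3LYP-D3(BJ)/def2-SVP in the gas phase, in electronic energy, between the reactant and the product, each at its lowest located minimum. The blind forecast of -17.0 kcal/mol for the reaction energy in electronic energy between the reactant and the product, each at its lowest located minimum at ωB97M-V/def2-TZVP//B3LYP-D3(BJ)/def2-SVP in the gas phase proved 3.1 kcal/mol too low.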